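Take `C[C:9]1=[C:10](c2ccccc2F)[CH2:11][CH:3]=[CH:8][CH2:7]1>>C[c:9]1[c:10](-c2ccccc2F)[cH:11][cH:3][cH:8][cH:7]1.[H][H]`: you have to make H11-H7, and you have to break H11-C11 and C7-H7. As drawn, from left to right, this step is a loss of dihydrogen from a cyclohexa-1,4-diene to an arene. What does the starting molecule look like? It is a six-membered carbon ring, and going round it you meet C9, C10, C11, C3, C8 and C7. Where are its double bonds? They are C10-C9 and C8-C3, and the methylene carbons C11 and C7 stand between them. What sits beside the reacting carbons? C10, next to C11, carries a phenyl ring with a fluorine ortho to its point of attachment, and C9, next to C7, carries a methyl group. How are the two reacting carbons related? C3 and C8 link them on one side of the ring, C10 and C9 on the other. What happens to the ring bonds? C11-C10, C11-C3, C9-C7 and C7-C8, single in the diene, gain double-bond character, and C10-C9 and C8-C3, double in the diene, become bonds of the arene ring. Each barrier stands above the reactant at its lowest located minimum; every barrier here is an electronic energy at B3LYP-D3(BJ)/def2-SVP; a solvent model enters by single points alone, on the geometries optimised in the gas phase. This step has a barrier of 45.3 kcal/mol in a conductor-like polarizable continuum model of acetonitrile and one of 45.4 kcal/mol in the SMD (solvation model based on density) continuum model of acetonitrile, and the shift is +0.1 kcal/mol. Among the steps counted for the class, 117 in all, this change of model moves the barrier by +0.3 kcal/mol in the median; +0.2 kcal/mol to +0.3 kcal/mol covers eight of ten steps; this step is one of the counted; it lies below that span. As for a further step of this class, to get the barrier in the SMD model of acetonitrile, add 0.3 kcal/mol to the one in the conductor-like model of acetonitrile; the margin on that is 0.1 kcal/mol, the farthest that the span runs from its median; the margin is on the shift alone, not on how true either model is. Worked through for this step, 45.3 kcal/mol plus 0.3 kcal/mol equals 45.6 kcal/mol, beside 45.4 kcal/mol computed in the SMD model of acetonitrile, a distance of 0.2 kcal/mol, outside the margin; had nothing been added, only 0.1 kcal/mol would lie between the two: this step is served better without the rule.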